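Note to self, reading the drawing first, with an eye on the groups at the reacting atoms: `CC(=O)[N-:3][N+:9](C)=[CH2:8].C/[CH:7]=[CH:4]\[N+](=O)[O-]>>CC(=O)[N:3]1[N:9](C)[CH2:8][C@H:7](C)[C@@H:4]1[N+](=O)[O-]`. On the left, N3 carries the acetyl group and the formal negative charge. N9 carries the formal positive charge and a methyl group, and it is doubly bonded to the methylene end, C8. On the alkene, C7 bears a methyl group and C4 bears the nitro group. The new bonds are C8-C7 and N3-C4. C8-N9 drops to a single bond, and C7-C4 drops to a single bond. The product as drawn has a five-membered ring holding both nitrogens.

As drawn, from left to right, this step is a 1,3-dipolar cycloaddition of an azomethine imine to an alkene.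

In the calculation the saddle point has the exo shape. It and the minima on both sides were optimised at B3LYP-D3(BJ)/def2-SVP, and every other level here is a single point on those geometries. How high is the barrier on these structures? How much does that number differ from one level to the next?

Unless something else is named, an energy here is an electronic energy at B3LYP-D3(BJ)/def2-SVP in the gas phase and a barrier is counted from the separated molecules.

Shifts before barriers, starting with the level that keeps the same basis set: going from B3LYP-D3(BJ)/def2-SVP to PBE0-D3(BJ)/def2-SVP//B3LYP-D3(BJ)/def2-SVP, in electronic energy in the gas phase, lowers the barrier, counted from the separated molecules, by 1.1 kcal/mol. Next on the list, going from B3LYP-D3(BJ)/def2-SVP to ωB97M-V/def2-TZVP//B3LYP-D3(BJ)/def2-SVP, in electronic energy in the gas phase, raises the barrier, counted from the separated molecules, by 7.7 kcal/mol. For the remaining level, going from B3LYP-D3(BJ)/def2-SVP to ωB97X-D/def2-TZVP//B3LYP-D3(BJ)/def2-SVP, in electronic energy in the gas phase, raises the barrier, counted from the separated molecules, by 8.2 kcal/mol.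

Now the barriers themselves. Computed on these structures, the step has a barrier of 2.5 kcal/mol at B3LYP-D3(BJ)/def2-SVP in the gas phase, in electronic energy, above the separated molecules. Next in the order comes the level that shares this basis set. The same saddle point carries a barrier of 1.4 kcal/mol at PBE0-D3(BJ)/def2-SVP//B3LYP-D3(BJ)/def2-SVP in the gas phase, in electronic energy, above the separated molecules, and a second count gives a barrier of 5.6 kcal/mol at PBE0-D3(BJ)/def2-SVP//B3LYP-D3(BJ)/def2-SVP in the gas phase, in electronic energy, above the complex of the two partners. Keep basis-set superposition in mind: with a double-zeta basis, partners that sit close use each other's basis functions, so the complex and the saddle point both come out a few kcal/mol too low relative to the separated molecules. Two levels remain. For this step the calculation then gives a barrier of 10.2 kcal/mol at ωB97M-V/def2-TZVP//B3LYP-D3(BJ)/def2-SVP in the gas phase, in electronic energy, above the separated molecules. The last single point yields a barrier of 10.7 kcal/mol at ωB97X-D/def2-TZVP//B3LYP-D3(BJ)/def2-SVP in the gas phase, in electronic energy, above the separated molecules.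

Last, the two sides of the reaction, in the same order of levels. The optimised structures carry a reaction energy of -50.0 kcal/mol at B3LYP-D3(BJ)/def2-SVP in the gas phase, in electronic energy, between the separate, relaxed molecules of the two sides. Next comes a reaction energy of -59.1 kcal/mol at PBE0-D3(BJ)/def2-SVP//B3LYP-D3(BJ)/def2-SVP in the gas phase, in electronic energy, between the separate, relaxed molecules of the two sides. Then the step shows a reaction energy of -52.8 kcal/mol at ωB97M-V/def2-TZVP//B3LYP-D3(BJ)/def2-SVP in the gas phase, in electronic energy, between the separate, relaxed molecules of the two sides. The series ends with a reaction energy of -50.4 kcal/mol at ωB97X-D/def2-TZVP//B3LYP-D3(BJ)/def2-SVP in the gas phase, in electronic energy, between the separate, relaxed molecules of the two sides.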